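The bonds that have to be made and broken are read off the atom labels of the reaction `[H]/N=[C:3](/N)[C:2](=O)[O:7][CH:8]=O>>O=[C:2]=[O:7].[H]/N=[C:3](/N)[CH:8]=O`. The steps of one class all share one pattern of changing bonds between the same elements; in this step a carbon-carbon bond forms, a carbon-carbon bond breaks, a carbon-oxygen bond breaks and a carbon-oxygen single bond becomes a double bond; the members are steps that start from one molecule, taken from two public data sets and computed anew. Of a structure only the changing bonds, and which of them have an atom in common, decide on membership; 10 non-hydrogen atoms is the largest member's size. The reactant is a single open-chain molecule, an acid anhydride in which O7 bridges two carbonyl carbons, C2 and C8. C2 carries a doubly bonded oxygen and is joined to C3. C8 carries a doubly bonded oxygen and one hydrogen, which makes it a formyl group. C3 is the central carbon of an amidine unit: it bears a doubly bonded nitrogen with one hydrogen, an amino group, and the bond to C2. C3 and C8 stand at the two ends of the chain C3, C2, O7, C8. Between these ends C3-C8 forms. C2-C3 breaks, C8-O7 breaks in the same step, and C2-O7 rises to a double bond. At the saddle point the reacting atoms make up a ring of four atoms. Two molecules result. One is carbon dioxide, in which C2 now bears two doubly bonded oxygens, O7 among them. In the other, C3 now bears the formyl group through the new bond C3-C8. B3LYP-D3(BJ)/def2-SVP, gas phase, for energies, geometries and harmonic frequencies alike; in this class one molecule passes through the saddle point, and both barriers count from the minimum at the reactant end of the path. Zero-point energy is what a molecule's vibrations keep at absolute zero; a barrier takes in its change from starting point to saddle point. This step's barrier goes from 63.9 kcal/mol in electronic energy to 61.7 kcal/mol with zero-point energy: by -2.2 kcal/mol. 101 steps of the class are counted: their median correction is -3.2 kcal/mol, and four of five run from -4.4 kcal/mol to -2.2 kcal/mol; this step's correction lies at the upper end of that range. An estimate for a further step of the class: its electronic barrier with 3.2 kcal/mol taken off, give or take 1.2 kcal/mol; at least four counted steps in five bear that out. For this step the median correction gives 60.7 kcal/mol, the computed barrier 61.7 kcal/mol: a gap of 1.0 kcal/mol, inside the margin.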